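Start with the drawing and what sits on the reacting atoms: `O=c1o[cH:3][cH:1][cH:2][cH:8]1.CN(C)C(=O)[C:7]#[CH:9]>>CN(C)C(=O)[C:7]1=[CH:9][C@H:8]2C(=O)O[C@@H:3]1[CH:1]=[CH:2]2`. C3 carries the ring oxygen of the lactone, and C8 sits next to its carbonyl carbon. C1 and C2 lie between those two and carry hydrogen. On the alkyne, C7 carries the dimethylamide group and C9 carries a hydrogen. The step drawn here, read from left to right, is a Diels-Alder reaction of a 2-pyrone with an alkyne. Reading across the arrow, C8-C9 forms and C3-C7 forms. C1-C2 rises to a double bond, C1-C3 and C2-C8 drop to single bonds, and C7-C9 drops from a triple to a double bond. The ring oxygen and the carbonyl carbon end up as a lactone bridge across the new ring.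

What should such a step cost? The forecaster reasoned that the amide would be a weaker activator than an ester or a ketone because the nitrogen lone pair would compete with the alkyne for the carbonyl. It reasoned that the pyrone would be a reluctant diene because it would have to pucker and give up delocalization to reach the transition state. It also thought that an alkyne would be a stiffer partner than an alkene. The forecaster judged that all three would push the barrier up. On the energy of the whole step, the forecaster reasoned that two new sigma bonds in place of two pi bonds would pay well. It argued that the lost pyrone delocalization and the bridged product would eat into that gain.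

Before any energy, the ground rules: barriers are counted from the separated molecules; unless something else is named they are given in electronic energy, in the gas phase, at ωB97M-V/def2-TZVP//B3LYP-D3(BJ)/def2-SVP. How high is the climb, then? The calculation finds a barrier of 18.6 kcal/mol in electronic energy above the separated molecules at ωB97M-V/def2-TZVP//B3LYP-D3(BJ)/def2-SVP in the gas phase. On that climb, the blind forecast of 23.0 kcal/mol for the barrier in electronic energy above the separated molecules at ωB97M-V/def2-TZVP//B3LYP-D3(BJ)/def2-SVP in the gas phase was 4.4 kcal/mol too high.

The two molecules can also meet and form a complex, and that complex is a second place to start counting. Measured from it, the same saddle point has a barrier of 27.4 kcal/mol in electronic energy above the complex of the two partners at ωB97M-V/def2-TZVP//B3LYP-D3(BJ)/def2-SVP in the gas phase.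

Next question: how far does the number move with the method? On the geometries optimised at B3LYP-D3(BJ)/def2-SVP, the saddle point's and those of the minima on both sides, the barrier in electronic energy above the separated molecules in the gas phase comes to 14.8 kcal/mol at B3LYP-D3(BJ)/def2-SVP, 17.9 kcal/mol at B3LYP-D3(BJ)/def2-TZVP, 16.3 kcal/mol at M06-2X/6-31G(d), 18.1 kcal/mol at ωB97X-D/def2-SVP and 18.6 kcal/mol at ωB97M-V/def2-TZVP. Set against B3LYP-D3(BJ)/def2-SVP, B3LYP-D3(BJ)/def2-TZVP//B3LYP-D3(BJ)/def2-SVP raises the barrier, counted from the separated molecules, by 3.1 kcal/mol, both in electronic energy in the gas phase. In the same way, set against B3LYP-D3(BJ)/def2-SVP, M06-2X/6-31G(d)//B3LYP-D3(BJ)/def2-SVP raises the barrier, counted from the separated molecules, by 1.5 kcal/mol, both in electronic energy in the gas phase. The third comparison reads alike: set against B3LYP-D3(BJ)/def2-SVP, ωB97X-D/def2-SVP//B3LYP-D3(BJ)/def2-SVP raises the barrier, counted from the separated molecules, by 3.3 kcal/mol, both in electronic energy in the gas phase.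

Solvent comes last. Going from the gas phase to a conductor-like polarizable continuum model of acetonitrile at B3LYP-D3(BJ)/def2-SVP, in electronic energy, raises the barrier, counted from the separated molecules, by 2.0 kcal/mol, and going from the gas phase to the SMD (solvation model based on density) continuum model of acetonitrile at B3LYP-D3(BJ)/def2-SVP, in electronic energy, raises the barrier, counted from the separated molecules, by 1.4 kcal/mol. Going from the gas phase to a conductor-like polarizable continuum model of toluene at B3LYP-D3(BJ)/def2-SVP, in electronic energy, moves the barrier, counted from the separated molecules, by 1.0 kcal/mol, which counts as about the same, and going from the gas phase to the SMD (solvation model based on density) continuum model of toluene at B3LYP-D3(BJ)/def2-SVP, in electronic energy, moves the barrier, counted from the separated molecules, by 0.8 kcal/mol, which counts as about the same.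

Now to where the step leads. The path closes with a reaction energy of -31.7 kcal/mol in electronic energy between the minima at the two ends of the path at ωB97M-V/def2-TZVP//B3LYP-D3(BJ)/def2-SVP in the gas phase. The calculation also has a reaction energy of -26.3 kcal/mol in electronic energy between the minima at the two ends of the path at B3LYP-D3(BJ)/def2-SVP in the gas phase. The step carries a reaction energy of -41.4 kcal/mol in electronic energy between the separate, relaxed molecules of the two sides at ωB97M-V/def2-TZVP//B3LYP-D3(BJ)/def2-SVP in the gas phase. The blind forecast of -26.0 kcal/mol for the reaction energy in electronic energy between the separate, relaxed molecules of the two sides at ωB97M-V/def2-TZVP//B3LYP-D3(BJ)/def2-SVP in the gas phase was 15.4 kcal/mol too high.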